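`CC(=O)N(C)[C:7]1=[CH:4][CH:6]=[CH:1][C@H:3]1[SiH:5](C)C`

Read the drawing first. The dimethylsilyl group sits on C3, the saturated carbon of a five-membered ring. C3 has two ring neighbours: C1, which carries a hydrogen, and C7, which carries an amide nitrogen that also bears a methyl and an acetyl group. Drawn out, the step is `CC(=O)N(C)[C:7]1=[CH:4][CH:6]=[CH:1][C@H:3]1[SiH:5](C)C>>CC(=O)N(C)[C:7]1=[CH:3][C@H:1]([SiH:5](C)C)[CH:6]=[CH:4]1`. Si5-C1 forms and Si5-C3 breaks. C3-C7 rises to a double bond and C6-C4 rises to a double bond, while C1-C6 drops to a single bond and C4-C7 drops to a single bond. As drawn, from left to right, this step is a [1,5]-sigmatropic shift of a silyl group around a cyclopentadiene ring.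

Now what the structures alone suggested. The forecaster reasoned that silicon is large and polarizable, and that its long, weak bond to carbon lets it bridge C3 and C1. It pictured the saddle point as a silyl cation over a delocalized ring anion whose charge the ring can carry well. The nitrogen on C7 should donate into the ring and ease the barrier a little, but the acetyl group should damp that donation. Moving the silyl group off the carbon next to C7 should leave the product slightly more stable than the reactant, and carrying C7 from the end of the diene to its interior should help too. The forecaster reasoned that both isomers stay close in energy, since both are cyclopentadienes with the same bonding pattern.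

Now the energies, and first the convention: barriers are counted from the reactant at its lowest located minimum; unless something else is named they are given in electronic energy, in the gas phase, at ωB97M-V/def2-TZVP//B3LYP-D3(BJ)/def2-SVP. The calculation finds a barrier of 14.2 kcal/mol in electronic energy above the reactant at its lowest located minimum at ωB97M-V/def2-TZVP//B3LYP-D3(BJ)/def2-SVP in the gas phase. The blind forecast of 14.0 kcal/mol for the barrier in electronic energy above the reactant at its lowest located minimum at ωB97M-V/def2-TZVP//B3LYP-D3(BJ)/def2-SVP in the gas phase lies 0.2 kcal/mol under the calculated value and counts as a hit.

Zero-point energy comes first on the ladder, with a barrier of 13.9 kcal/mol in electronic energy with zero-point energy above the reactant at its lowest located minimum at ωB97M-V/def2-TZVP//B3LYP-D3(BJ)/def2-SVP in the gas phase. Enthalpy is next, with a barrier of 13.5 kcal/mol in enthalpy above the reactant at its lowest located minimum at ωB97M-V/def2-TZVP//B3LYP-D3(BJ)/def2-SVP in the gas phase. The free energy with plain harmonic modes comes out as a barrier of 14.5 kcal/mol in free energy (harmonic, 1 atm) above the reactant at its lowest located minimum at ωB97M-V/def2-TZVP//B3LYP-D3(BJ)/def2-SVP in the gas phase. Going from electronic energy to free energy (harmonic, 1 atm) at B3LYP-D3(BJ)/def2-SVP in the gas phase moves the barrier, counted from the reactant at its lowest located minimum, by 0.3 kcal/mol, which counts as about the same. Then the treatment of the low modes enters, with a barrier of 14.4 kcal/mol in free energy (low modes after Grimme, 1 atm) above the reactant at its lowest located minimum at ωB97M-V/def2-TZVP//B3LYP-D3(BJ)/def2-SVP in the gas phase. The standard state is the reference at which every species is taken to stand when a free energy is quoted, and for dissolved species that reference is a concentration of unit molarity. The harmonic treatment then stands at a barrier of 14.5 kcal/mol in free energy (harmonic, 1 M) above the reactant at its lowest located minimum at ωB97M-V/def2-TZVP//B3LYP-D3(BJ)/def2-SVP in the gas phase. The low-mode treatment stands at a barrier of 14.4 kcal/mol in free energy (low modes after Grimme, 1 M) above the reactant at its lowest located minimum at ωB97M-V/def2-TZVP//B3LYP-D3(BJ)/def2-SVP in the gas phase.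

Next, the zero of the count. One molecule goes in and one comes out, so there are no two partners to separate. A second starting point stands beside the first, with a barrier of 14.2 kcal/mol in electronic energy above the minimum at the reactant end of the path at ωB97M-V/def2-TZVP//B3LYP-D3(BJ)/def2-SVP in the gas phase.

Last, where the step leads. The path closes on a reaction energy of 2.8 kcal/mol in electronic energy between the minima at the two ends of the path at ωB97M-V/def2-TZVP//B3LYP-D3(BJ)/def2-SVP in the gas phase. The geometry level has a reaction energy of 3.7 kcal/mol in electronic energy between the minima at the two ends of the path at B3LYP-D3(BJ)/def2-SVP in the gas phase. The separate molecules give a reaction energy of 1.8 kcal/mol in electronic energy between the separate, relaxed molecules of the two sides at ωB97M-V/def2-TZVP//B3LYP-D3(BJ)/def2-SVP in the gas phase. The blind forecast of -1.5 kcal/mol for the reaction energy in electronic energy between the separate, relaxed molecules of the two sides at ωB97M-V/def2-TZVP//B3LYP-D3(BJ)/def2-SVP in the gas phase lies 3.3 kcal/mol under the calculated value.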